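The bonds to make and the double bonds to open all lie on the labelled atoms of this reaction: `C[C:3](O)=[O:4].C/[CH:8]=[CH:5]/N>>C[C@:3]1(O)[O:4][C@@H:5](N)[C@@H:8]1C`. Sorted by what happens to the bonds, this step stands with steps that start from two molecules, from a public data set, recomputed alike, in which likewise a carbon-carbon bond forms, a carbon-oxygen bond forms, a carbon-carbon double bond becomes a single bond and a carbon-oxygen double bond becomes a single bond. The class takes in which changing bonds share an atom and leaves out all else in a structure; in size the members go up to 10 non-hydrogen atoms.

Two bonds have to be made: C3-C8 forms and O4-C5 forms. In the same step C5-C8 drops to a single bond and C3-O4 drops to a single bond. One molecule is acetic acid, with C3 as its carbonyl carbon and O4 as its carbonyl oxygen. C3 carries a methyl group and a hydroxyl group. The other molecule is a primary enamine with a trans carbon-carbon double bond between C5 and C8. C5 carries the amino group and one hydrogen, and C8 carries a methyl group and one hydrogen. Each molecule brings two neighbouring reacting atoms, so the carbon C3 meets C8 and the oxygen O4 meets C5. At the saddle point the reacting atoms form a ring of four atoms. New in the product is an oxetane, a ring of one oxygen and three carbons. C3 now bears the methyl group and the hydroxyl group beside O4 and C8, C5 bears the amino group and its hydrogen beside the ring oxygen, and C8 keeps its methyl group and hydrogen as a ring carbon.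

Both barriers are electronic energies in the gas phase, counted from the separated molecules, on geometries from B3LYP-D3(BJ)/def2-SVP. This step's barrier reads 40.9 kcal/mol at M06-2X/def2-TZVP and 39.5 kcal/mol at ωB97M-V/def2-TZVP, a move by -1.4 kcal/mol. Over 193 steps of the class, computed alike, that change has a median of -1.5 kcal/mol; its middle eight tenths run from -2.3 kcal/mol to -0.9 kcal/mol: this step lies inside that span. An estimate for a next step of the class computed alike: its barrier at M06-2X/def2-TZVP and the class's median on top, 0.8 kcal/mol either way, for the barrier at ωB97M-V/def2-TZVP; eight of ten or more of the counted steps bear that out. This step's own barriers, 40.9 kcal/mol at M06-2X/def2-TZVP and 39.5 kcal/mol at ωB97M-V/def2-TZVP, differ by 1.4 kcal/mol; the sum with the median, 39.4 kcal/mol, is 0.1 kcal/mol off, within the allowance. This step belongs to the 193 steps counted.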